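The reaction as drawn is `N1c2ccc(cc2/C(=C/c2cn[nH]c2[C@](OC)([O-:4])[NH+:10]2CCCC2)C1=O)[N+]([O-])=O.[nH:2]1cccc[c:5]1=[O:1]>>c12ccc([N+](=O)[O-])cc2/C(=C/c2cn[nH]c2[C@]([N:10]2CCCC2)(OC)[OH:4])C(=O)N1.c1[c:5]([OH:1])[n:2]ccc1`. In the substrate, one tetrahedral carbon bears the negatively charged oxygen O4 and the positively charged ring nitrogen N10, which carries H10; a methoxy group and a ring with two adjacent nitrogens occupy the other two positions on that carbon. O4 and N10 are therefore both bonded directly to the same carbon. The nitro group and the fused ring system attached through the carbon-carbon double bond hold none of the reacting atoms. The second reactant, the pyridone, has H2 on its ring nitrogen N2, and the neighbouring ring carbon C5 carries the carbonyl oxygen O1.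

Two bonds form, O4-H2 and H10-O1, and two break, N10-H10 and N2-H2. O1-C5 falls to a single bond. H10 is bonded to N10 on the left and to O1 on the right; H2 is bonded to N2 on the left and to O4 on the right. In the adduct on the right, neither O4 nor N10 carries a formal charge. The drawing shows a proton relay by way of 2-pyridone which converts a zwitterionic tetrahedral adduct into the neutral one.

The drawings leave the saddle point open. How far has each hydrogen moved between its two heavy atoms there? Do H10 and H2 stand at like stages? The reactants show an N10-H10 distance of 1.05 Å at the path's reactant end and N2-H2 at 1.05 Å at the reactant end of the path. Turning to the transition state, N2-H2 in the transition structure, 1.34 Å, is longer than N10-H10, 1.12 Å. At the two oxygens that receive the hydrogens, O4-H2 in the transition state, 1.16 Å, is shorter than H10-O1, 1.45 Å. The products have O4-H2 at 0.99 Å at the path's product end and H10-O1 at 0.99 Å in the path's last minimum.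

How much bonding does each contact retain at the saddle point? Throughout, GFN2-xTB provided the Wiberg bond orders. For H2, the calculation returns N2-H2 with a bond order of 0.38 at the transition state and O4-H2 with a bond order of 0.49. For H10, the corresponding pair is N10-H10 with a bond order of 0.66 and H10-O1 with a bond order of 0.22. The carbon-oxygen bond of the pyridone appears as O1-C5 with a bond order of 1.36.

The remaining questions concern energy. Gas-phase electronic energy is meant, measured from the path's first minimum, where nothing else is named; at the reactant end the molecules lie together as a single complex. Both geometries and energies rest on a neural network potential, OrbMol v2. How high is the saddle point? The step has a barrier that comes to 4.9 kcal/mol. Where does the step come out? The computation finds a -3.3 kcal/mol reaction energy between the path's two minima, where the products remain together as one complex. The barrier comes from a single starting conformer. The potential approximates ωB97M-V with def2-TZVPD. The energy of the saddle point was lowered by three tenths of a kcal/mol, to agree with DFT on steps of this kind.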